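Notes for later.

`O=C1CC[N+:2](=[CH2:3])[N-:1]1.CC[C:4](C)=[CH2:7]>>CC[C@@:4]1(C)[CH2:3][N:2]2CCC(=O)[N:1]2[CH2:7]1`

`O=C1CC[N+:2](=[CH2:3])[N-:1]1.C[C:4](C1CC1)=[CH2:7]>>C[C@@:4]1(C2CC2)[CH2:3][N:2]2CCC(=O)[N:1]2[CH2:7]1`

The two reactions drawn here belong to one class: read from left to right, each is a 1,3-dipolar cycloaddition of an azomethine imine to an alkene.

One change between the two drawings: the group on C4 of the alkene, ethyl in the ethyl member and cyclopropyl in the cyclopropyl member. Everything else is common to both. The azomethine imine is a five-membered ring of two adjacent nitrogens, two methylene groups and a carbonyl carbon. N1 is the negative nitrogen, bonded to the carbonyl carbon. N2 is the positive one, and it carries the methylene carbon C3 outside the ring through a double bond. In the alkene, C7 is the methylene end, and C4 also holds a methyl group. Two bonds form: C3-C4 and N1-C7. No bond breaks in the drawing. C3-N2 drops to a single bond, C4-C7 drops to a single bond, and the charges on N1 and N2 are gone in the products. That puts the changed group on an atom that gains a bond. Each product is a bicycle of two five-membered rings sharing the nitrogen-nitrogen bond, with the carbonyl group kept. In it, C4 is bonded to four carbons: C3, C7, the methyl carbon and the changed group. It is drawn with one configuration.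

Every barrier below is an electronic energy in the gas phase; gaps of 1.0 kcal/mol or less are left uncalled; the energies at both levels rest on the geometries optimised at B3LYP-D3(BJ)/def2-SVP; for either member a barrier is the height above the separated molecules.

For the ethyl member the barrier at B3LYP/def2-SVP is 19.2 kcal/mol, for the cyclopropyl member it is 18.5 kcal/mol, a gap of 0.7 kcal/mol: too close to call.

The barriers at B3LYP-D3(BJ)/def2-SVP are 9.7 kcal/mol for the ethyl member and 8.0 kcal/mol for the cyclopropyl member: the cyclopropyl member has the lower barrier, by 1.7 kcal/mol.

From B3LYP/def2-SVP to B3LYP-D3(BJ)/def2-SVP the ethyl member's barrier moves by -9.5 kcal/mol and the cyclopropyl member's by -10.5 kcal/mol; the cyclopropyl member's barrier less the ethyl member's makes a gap of -0.7 kcal/mol before the change and of -1.7 kcal/mol after, a move of 1.0 kcal/mol.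

With 105 pairs of 134 reactions of this class counted, 9.3 kcal/mol is the median size of a barrier's move and 0.8 kcal/mol that of a gap's; eight of ten gaps move by 1.3 kcal/mol or less; of the 74 pairs with a called gap at B3LYP/def2-SVP the order is the same at B3LYP-D3(BJ)/def2-SVP for 65, the other way round for none and too close to call for 9; this pair is among those counted.

If a further pair of this class is in question, the gap at B3LYP-D3(BJ)/def2-SVP is estimated as the gap at B3LYP/def2-SVP, plus or minus 1.3 kcal/mol in eight cases of ten; a barrier by itself moves by 9.3 kcal/mol in the median, at least twice as far as a gap (0.8 kcal/mol); these numbers leave aside how near either level comes to the truth.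

The gap of this pair moves by 1.0 kcal/mol, which lies within the 1.3 kcal/mol that covers eight cases of ten; at B3LYP/def2-SVP the two are too close to call; at B3LYP-D3(BJ)/def2-SVP the cyclopropyl member has the lower barrier.

How often such an estimate holds was counted on some computed cases of the class; for further cases it may hold less often.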